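Bonds to make in `COC(=O)[N:8]=[N+:2]=[N-:1].CCC[C:9](C)=[CH2:4]>>CCC[C@@:9]1(C)[N:1]=[N:2][N:8](C(=O)OC)[CH2:4]1`: N8-C4 and N1-C9, two new bonds. No bond breaks outright; C4-C9 drops to a single bond, and N8-N2 drops to a single bond.

Keep the labels straight. N8 is the azide nitrogen carrying the ester group, N1 is the terminal nitrogen, and N2 stands between them. On the alkene, C4 is the methylene end, and C9 bears the methyl group and the propyl chain. N8-C4 and N1-C9 join the two molecules, so a ring closes: the drawn product has five ring atoms, namely C9, N1, N2, N8 and C4.

As drawn, from left to right, this step is a 1,3-dipolar cycloaddition of an azide to an alkene.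

At the saddle point the reacting atoms form a ring of five atoms. That saddle point and the minima on both sides were optimised at B3LYP-D3(BJ)/def2-SVP; every other level below is a single point on those structures.

Open questions for later me: how high is the barrier at each level, how far does each number lie from the one at the geometry's own level, and what does the reaction energy come to each time?

The level is B3LYP-D3(BJ)/def2-SVP in the gas phase, the energies are given in electronic energy and a barrier is counted from the separated molecules, unless something else is named. The climb to the saddle point comes out as a 14.4 kcal/mol barrier in electronic energy above the separated molecules at B3LYP-D3(BJ)/def2-SVP in the gas phase. Across the whole step there is a reaction energy of -31.0 kcal/mol in electronic energy between the separate, relaxed molecules of the two sides at B3LYP-D3(BJ)/def2-SVP in the gas phase.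

Now swap only the basis set and leave the functional alone. This single point yields an 18.6 kcal/mol barrier in electronic energy above the separated molecules at B3LYP-D3(BJ)/def2-TZVP//B3LYP-D3(BJ)/def2-SVP in the gas phase. Set against B3LYP-D3(BJ)/def2-SVP, B3LYP-D3(BJ)/def2-TZVP//B3LYP-D3(BJ)/def2-SVP raises the barrier, counted from the separated molecules, by 4.2 kcal/mol; both barriers are in electronic energy in the gas phase. The step itself comes with a reaction energy of -24.3 kcal/mol in electronic energy between the separate, relaxed molecules of the two sides at B3LYP-D3(BJ)/def2-TZVP//B3LYP-D3(BJ)/def2-SVP in the gas phase.

Two single points with another functional come next, one basis set after the other. The saddle point now carries a 19.0 kcal/mol barrier in electronic energy above the separated molecules at M06-2X/6-31G(d)//B3LYP-D3(BJ)/def2-SVP in the gas phase. Set against B3LYP-D3(BJ)/def2-SVP, M06-2X/6-31G(d)//B3LYP-D3(BJ)/def2-SVP raises the barrier, counted from the separated molecules, by 4.6 kcal/mol; both barriers are in electronic energy in the gas phase. For the whole step the figure is a reaction energy of -37.8 kcal/mol in electronic energy between the separate, relaxed molecules of the two sides at M06-2X/6-31G(d)//B3LYP-D3(BJ)/def2-SVP in the gas phase.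

With the second basis set, the calculation has a 24.3 kcal/mol barrier in electronic energy above the separated molecules at M06-2X/def2-TZVP//B3LYP-D3(BJ)/def2-SVP in the gas phase. Set against B3LYP-D3(BJ)/def2-SVP, M06-2X/def2-TZVP//B3LYP-D3(BJ)/def2-SVP raises the barrier, counted from the separated molecules, by 9.9 kcal/mol; both barriers are in electronic energy in the gas phase. The step carries a reaction energy of -30.1 kcal/mol in electronic energy between the separate, relaxed molecules of the two sides at M06-2X/def2-TZVP//B3LYP-D3(BJ)/def2-SVP in the gas phase.

Last comes a third functional. Here the step comes with a reaction energy of -37.5 kcal/mol in electronic energy between the separate, relaxed molecules of the two sides at ωB97X-D/def2-SVP//B3LYP-D3(BJ)/def2-SVP in the gas phase. The saddle point stands at a 19.0 kcal/mol barrier in electronic energy above the separated molecules at ωB97X-D/def2-SVP//B3LYP-D3(BJ)/def2-SVP in the gas phase. Set against B3LYP-D3(BJ)/def2-SVP, ωB97X-D/def2-SVP//B3LYP-D3(BJ)/def2-SVP raises the barrier, counted from the separated molecules, by 4.6 kcal/mol; both barriers are in electronic energy in the gas phase.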